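Which bonds have to be made and which broken in the step `CC(=O)[N-:3]/[N+:9](C)=[N:7]/C.C=CC[CH:8]=[CH2:1]>>C=CC[C@@H:8]1[N:3](C(C)=O)[N:9](C)[N:7](C)[CH2:1]1`, and what stands at the reacting atoms on each side?

The step drawn here, read from left to right, is a 1,3-dipolar cycloaddition of an azimine to an alkene.

Two bonds form, N7-C1 and N3-C8. N7-N9 drops to a single bond. C1-C8 drops to a single bond. The left side holds two molecules. The azimine is an open chain of three nitrogen atoms, N3, N9 and N7. N3 carries the formal negative charge and an acetyl group. N9 carries the formal positive charge and a methyl group, and it is double-bonded to N7, which carries a methyl group of its own. The alkene partner is a diene whose two double bonds are separated by one methylene group. Of these, C1-C8 is the double bond that reacts: C1 is a methylene end, and C8 holds one hydrogen and the allyl group. The right side is one molecule with no formal charges, a triazolidine, built on a five-membered ring of three nitrogen atoms and two carbon atoms. Its ring runs N3, N9, N7, C1, C8 and back to N3. C8 is a stereocentre in this product, bonded to N3, C1, the allyl group and one hydrogen, and one configuration is drawn at it.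

Reaction energies are differences between the separate, relaxed molecules of the two sides; both levels are run on one set of geometries, from B3LYP-D3(BJ)/def2-SVP; all energies are electronic energies in the gas phase.

From B3LYP-D3(BJ)/def2-SVP to B3LYP-D3(BJ)/def2-TZVP this step's reaction energy goes from -52.2 kcal/mol to -41.9 kcal/mol; the shift is +10.3 kcal/mol.

Over 232 counted steps of this class, the same change of level shifts the reaction energy by +10.0 kcal/mol in the median, by +8.5 kcal/mol to +11.5 kcal/mol in eight of ten; among those counted, this step lies inside that span.

On a further step of the class, add 10.0 kcal/mol to its reaction energy at B3LYP-D3(BJ)/def2-SVP to estimate the one at B3LYP-D3(BJ)/def2-TZVP, usually to within 1.5 kcal/mol, as far as that span reaches from the median; the margin is on the shift between the two levels alone, not on how accurate either level is.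

Worked on this step, -52.2 kcal/mol plus 10.0 kcal/mol makes -42.2 kcal/mol, where B3LYP-D3(BJ)/def2-TZVP gives -41.9 kcal/mol; the two values lie 0.3 kcal/mol apart, inside the margin.

How often such an estimate holds was counted on some computed cases of the class; for further cases it may hold less often.

For steps of this kind the more reliable ωB97M-V/def2-TZVP puts the reaction energy about 12 kcal/mol lower than B3LYP-D3(BJ)/def2-TZVP does, which would make it about -54 kcal/mol for this step.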